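`C[C:2]#[N+:5][O-:9].CCS(=O)(=O)[C:6]#[N:8]`

Notes to self, groups first. The nitrile oxide carbon C2 carries a methyl group, and the nitrile carbon C6 carries an ethylsulfonyl group, bound through sulfur; the end atoms O9 and N8 carry no substituent. The step as drawn: `C[C:2]#[N+:5][O-:9].CCS(=O)(=O)[C:6]#[N:8]>>CCS(=O)(=O)[c:6]1[o:9][n:5][c:2](C)[n:8]1`. As drawn, from left to right, this step is a 1,3-dipolar cycloaddition of a nitrile oxide to a nitrile.

Left side, two molecules. `C[C:2]#[N+:5][O-:9]` is the nitrile oxide: C2 is triple-bonded to N5, N5 has a formal plus charge and is bonded to O9, and O9 has a formal minus charge. `CCS(=O)(=O)[C:6]#[N:8]` is the nitrile: C6 is triple-bonded to N8, and the sulfur on C6 has two oxygens and an ethyl group.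

Right side, one molecule: `CCS(=O)(=O)[c:6]1[n:8][c:2](C)[n:5][o:9]1`, with no formal charges. It is a five-membered ring of one oxygen, two nitrogens and two carbons. Two bonds form: C2-N8 is a new bond from the methyl-bearing carbon to the nitrile nitrogen, and O9-C6 is a new bond from the oxide oxygen to the sulfonyl-bearing carbon. N8 stands between the two ring carbons, and C6 stands between O9 and N8. The two triple bonds of the left side are gone: on the right, C2-N5 and N8-C6 are ring bonds.

A reaction energy is the difference between the separate, relaxed molecules of the two sides; the energies are electronic, in the gas phase; the two levels differ in how the energy is computed, not in the structures: the geometries are those of B3LYP-D3(BJ)/def2-SVP. The reaction energy of this step is -58.6 kcal/mol at M06-2X/def2-TZVP, -62.5 kcal/mol at ωB97M-V/def2-TZVP, a shift of -3.9 kcal/mol. In this class, with 66 steps counted, the same change of level shifts the reaction energy by -3.9 kcal/mol in the median, by -4.5 kcal/mol to -2.7 kcal/mol in eight of ten; this step is among those counted and lies inside that span. As to a further step of the class, take 3.9 kcal/mol off its reaction energy at M06-2X/def2-TZVP to estimate the one at ωB97M-V/def2-TZVP, with a margin of 1.2 kcal/mol, that span's farthest reach from its median; that margin is on the change of level alone. Worked on this step, -58.6 kcal/mol less 3.9 kcal/mol makes -62.5 kcal/mol: the value at ωB97M-V/def2-TZVP, to the tenth.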